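`FC(F)(F)[C:7]([CH:4]=[C:3]=[O:2])=[O:8].C[C:1]#[CH:10]`

A trifluoromethyl group sits on C7 of the ketene `FC(F)(F)[C:7]([CH:4]=[C:3]=[O:2])=[O:8]`, and C7 is bonded to O8 and C4. The ketene carbon C3 is bonded to O2 and C4. This part of the reaction stays the same in both members.

What is changed? The methyl member uses the alkyne `C[C:1]#[CH:10]`, and the 4-fluorophenyl member uses `Fc1ccc([C:1]#[CH:10])cc1`. In each, the varied group stands on C1, and C10 carries hydrogen. The reaction as drawn for the methyl member is `FC(F)(F)[C:7]([CH:4]=[C:3]=[O:2])=[O:8].C[C:1]#[CH:10]>>C[c:1]1[o:8][c:7](C(F)(F)F)[cH:4][c:3](=[O:2])[cH:10]1`. Two bonds form: O8-C1 and C3-C10. The varied group therefore stands directly on an atom that gains a bond.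

What should the change do to the barrier? The forecaster reasoned that the trifluoromethyl group would make the ketene strongly electron-poor. The forecaster reasoned that C1 would carry positive character at the transition state. A methyl group should give that centre only weak support, while a 4-fluorophenyl ring should spread the charge by conjugation. The forecaster expected the 4-fluorophenyl member to have the lower barrier. The forecaster guessed the size of the gap as well.

Energies are given in electronic energy at ωB97M-V/def2-TZVP//B3LYP-D3(BJ)/def2-SVP in the gas phase, unless something else is named, and a barrier is counted from the separated molecules. The blind forecast that the 4-fluorophenyl member would have the lower barrier holds: the barrier in electronic energy above the separated molecules at ωB97M-V/def2-TZVP//B3LYP-D3(BJ)/def2-SVP in the gas phase for the methyl member, 17.4 kcal/mol, is higher than that for the 4-fluorophenyl member, 14.1 kcal/mol. On the size of the gap, the blind forecast of 2.5 kcal/mol for the gap by which the 4-fluorophenyl member would lie below the other, both barriers taken in electronic energy above the separated molecules at ωB97M-V/def2-TZVP//B3LYP-D3(BJ)/def2-SVP in the gas phase, came out 0.8 kcal/mol too small, which counts as a hit. The barrier in electronic energy above the separated molecules at ωB97M-V/def2-TZVP//B3LYP-D3(BJ)/def2-SVP in the gas phase of the methyl member lies 3.3 kcal/mol above that of the 4-fluorophenyl member.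

What do the forming bonds look like at each transition state? The bond orders are of Wiberg's kind, in the IAO basis, at B3LYP-D3(BJ)/def2-SVP. The varied group stands on C1. The bond to ask about next is O8-C1. Here, the share of its change in bond order that O8-C1 has made at the transition state of the methyl member, 10%, is larger than that at the transition state of the 4-fluorophenyl member, 0%.

How do the two forming bonds compare within each member? In the calculation, C3-C10 is further along than O8-C1 at the transition state of the methyl member. For the other member, at the transition state of the 4-fluorophenyl member, C3-C10 is further along than O8-C1. Across the pair, the two members are about the same in the mean share of their change in bond order that the two forming bonds have made and the share of its change in bond order that C3-C10 has made, all at the transition state.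

How evenly do the two bonds change? The computed values show that the synchronicity at the transition state of the 4-fluorophenyl member, 0.02, is smaller than that at the transition state of the methyl member, 0.40. As to the place on the path, the transition state is early in both members.

Where does the step end? The methyl member, with product `Cc1cc(=O)cc(C(F)(F)F)o1`, comes to a reaction energy of -58.6 kcal/mol in electronic energy between the separate, relaxed molecules of the two sides at ωB97M-V/def2-TZVP//B3LYP-D3(BJ)/def2-SVP in the gas phase for the methyl member. The 4-fluorophenyl member, with product `O=c1cc(-c2ccc(F)cc2)oc(C(F)(F)F)c1`, comes to a reaction energy of -57.6 kcal/mol in electronic energy between the separate, relaxed molecules of the two sides at ωB97M-V/def2-TZVP//B3LYP-D3(BJ)/def2-SVP in the gas phase for the 4-fluorophenyl member.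

A last comparison returns to the barriers: the barrier in electronic energy above the separated molecules at B3LYP-D3(BJ)/def2-SVP in the gas phase for the 4-fluorophenyl member, 6.2 kcal/mol, is lower than that for the methyl member, 9.8 kcal/mol.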